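How high is the barrier of this aryl shift, and how far does that number depend on the kind of calculation behind it?

Let us take it from the drawing, `CS[C:7](=[S:3])[O:4][c:9]1cccc(C#N)c1>>CS[C:7]([S:3][c:9]1cccc(C#N)c1)=[O:4]`, and look at what sits around the reacting atoms. In the reactant, C7 is the central carbon: it bears a methylthio group, a double bond to S3 and a single bond to O4. O4 links C7 to C9, a carbon of a benzene ring. That ring carries one substituent, a cyano group, meta to C9, and both ring positions next to C9 bear hydrogen.

The step drawn here, read from left to right, is a 1,3 shift of an aryl group from oxygen to sulfur in O-aryl thiono compounds.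

The two molecules are isomers. S3 and O4 are both bonded to C7, and C9 goes from one of these atoms to the other. The bond C9-S3 forms and the bond C9-O4 breaks. C7-S3 drops to a single bond and O4-C7 rises to a double bond. The product is a carbonyl compound: C7 now bears O4 as its double-bonded oxygen, and S3 now bears the aryl ring through C9.

Barriers from the reactant at its lowest located minimum, in electronic energy, in the gas phase, on geometries optimised at B3LYP-D3(BJ)/def2-SVP.

-2.3 kcal/mol: by so much this step's barrier moves from B3LYP-D3(BJ)/def2-SVP, 39.3 kcal/mol, to B3LYP-D3(BJ)/def2-TZVP, 37.0 kcal/mol.

The median move among 253 steps of its class computed alike is -2.3 kcal/mol; the middle eight tenths reach from -2.5 kcal/mol to -1.9 kcal/mol: this step lies inside that span.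

What to allow for on a next step of this class computed alike: 0.4 kcal/mol around the barrier at B3LYP-D3(BJ)/def2-SVP with the class's median added, as in eight of ten or more of these steps.

With no median added, this step's two barriers, 39.3 kcal/mol and 37.0 kcal/mol, are 2.3 kcal/mol apart; once the median is added the distance is 0.0 kcal/mol (the sum: 37.0 kcal/mol): within the allowance.

This step does not belong to the 253 steps counted.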